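In `O=[C:6]=[C:5](Cl)Cl.C[C:2]#[C:9]CC#N>>C[C:2]1=[C:9](CC#N)[C:6](=O)[C:5]1(Cl)Cl`, two bonds have to form, C5-C2 and C6-C9. Two other bonds stay but thin out: C5-C6 drops to a single bond, and the triple bond C9-C2 ends as a double bond. The step drawn here, read from left to right, is a [2+2] cycloaddition of a ketene with an alkyne to a cyclobutenone. Partner A is `O=[C:6]=[C:5](Cl)Cl`, which bears C5 and C6, and partner B is `C[C:2]#[C:9]CC#N`, which bears C2 and C9.

Now look at what hangs on the reacting carbons. C5 carries two chlorine atoms and C6 carries the oxygen. On the other molecule, C2 carries a methyl group, and C9 carries a methylene group that ends in the cyano group. Both partners have two different ends. Do the two new bonds grow at one pace, or does one of them carry the job?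

The bond orders are of Wiberg's kind, in the IAO basis and the charges are IAO charges, at B3LYP-D3(BJ)/def2-SVP. Go to the saddle point, the top of the path between the two partners and the ring. The optimised structure has 2.89 Å for C5-C2 and 1.83 Å for C6-C9 at the transition state. For scale, the finished ring has C5-C2 measuring 1.52 Å at the product end of the path and C6-C9 measuring 1.49 Å. How far has each one come? C5-C2 has made 8% of its change in bond order at the transition state, and C6-C9 has made 44% of its change in bond order. At the transition state, C5-C2 is less advanced than C6-C9. What do the atoms do as they cross the top? The saddle point has a single imaginary frequency of 258i cm-1, and of the stretching of the two forming bonds in the imaginary mode, C6-C9 makes up 96%. Where does that put the structure between the two ends? The saddle point is early, and on average the two forming bonds stand at 26% of their change in bond order at the transition state.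

Which partner supplies the electrons? In the calculation, partner B has given up 0.29 e of charge at the transition state, and partner A has taken up 0.29 e of charge at the transition state.

Now the energy. The setting, unless another is named: electronic energy, ωB97M-V/def2-TZVP//B3LYP-D3(BJ)/def2-SVP, the gas phase, with a barrier measured from the complex of the two partners. How high is the climb from the complex? The climb comes out as a barrier of 17.5 kcal/mol in electronic energy above the complex of the two partners at ωB97M-V/def2-TZVP//B3LYP-D3(BJ)/def2-SVP in the gas phase. What does it take to bend each partner into shape? The electronic distortion energy of partner A at B3LYP-D3(BJ)/def2-SVP in the gas phase, 22.3 kcal/mol, is larger than that of partner B, 5.4 kcal/mol. Where does the step end? The path closes with a reaction energy that comes to -55.1 kcal/mol in electronic energy between the minima at the two ends of the path at ωB97M-V/def2-TZVP//B3LYP-D3(BJ)/def2-SVP in the gas phase.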